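`Clc1cccc([N:4]=[N+:6]=[N-:1])c1.C[C:5](C=O)=[CH2:9]`

We begin at the one position that varies, the group on N4, and we try five groups there: 3-chlorophenyl, 2-chlorophenyl, 3-cyanophenyl, 4-chlorophenyl and 4-cyanophenyl. The partner on the other side of the board stays the same throughout, `C=C(C)C=O`. Let us write out one member in full, the 3-chlorophenyl one, and keep it in view: `Clc1cccc([N:4]=[N+:6]=[N-:1])c1.C[C:5](C=O)=[CH2:9]>>C[C@@:5]1(C=O)[N:1]=[N:6][N:4](c2cccc(Cl)c2)[CH2:9]1`.

Let us walk along the drawing. N4 is the azide nitrogen bound to the benzene ring, N6 is the central nitrogen with the formal plus charge, and N1 is the terminal nitrogen with the formal minus charge. On the partner, C9 is the methylene end of the double bond, and C5 is the carbon that bears the methyl group and the carbonyl group. Two bonds form, N4-C9 and N1-C5. In the same step N4-N6 drops to a single bond, and C9-C5 drops to a single bond as well. The product ring, as we draw it, runs C5, N1, N6, N4, C9 and back to C5, a ring of five atoms. All of this is common to the series, and in all five members the reacting atoms form a ring of five atoms at the transition state.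

Now we set the azides side by side and look for what differs. In `[N-:1]=[N+:6]=[N:4]c1ccccc1Cl` the chlorine stands on the ring carbon next to the one that holds N4. In `[N-:1]=[N+:6]=[N:4]c1cccc(Cl)c1` and `N#Cc1cccc([N:4]=[N+:6]=[N-:1])c1` the chlorine and the cyano group stand one ring carbon along from that neighbour. In `[N-:1]=[N+:6]=[N:4]c1ccc(Cl)cc1` and `N#Cc1ccc([N:4]=[N+:6]=[N-:1])cc1` the group stands straight across the ring from the carbon that holds N4. We can sort the members in two ways, then. By the group, we have three chlorine members and two cyano members. By the place on the ring, we have one member with its group next to the carbon that holds N4, two with the group one carbon along, and two with the group across the ring. In every member the change lies on the benzene ring, and the atoms that make the new bonds are the same.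

That leaves us with some open questions. How high is the barrier in each member? Do the members sort by the group, by its place on the ring, or by neither? And which other quantity changes from member to member along with the barrier?

For the energies that come now, unless something else is named, an energy here is an electronic energy at ωB97M-V/def2-TZVP on geometries from B3LYP-D3(BJ)/def2-SVP in the gas phase and a barrier is counted from the separated molecules. The five members come in rising order of the barrier in electronic energy above the separated molecules at ωB97M-V/def2-TZVP//B3LYP-D3(BJ)/def2-SVP in the gas phase: the 2-chlorophenyl member, 17.6 kcal/mol; the 3-chlorophenyl member, 19.8 kcal/mol, and the 4-chlorophenyl member, 19.9 kcal/mol, and the 4-cyanophenyl member, 20.0 kcal/mol, and the 3-cyanophenyl member, 20.1 kcal/mol, about the same. The span across the series is a range of 2.5 kcal/mol between the lowest and the highest value of the barrier in electronic energy above the separated molecules at ωB97M-V/def2-TZVP//B3LYP-D3(BJ)/def2-SVP in the gas phase in the series. On the energies of the geometry stage, the span comes to a range of 1.3 kcal/mol between the lowest and the highest value of the barrier in electronic energy above the separated molecules at B3LYP-D3(BJ)/def2-SVP in the gas phase in the series.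

Now we take one other quantity at a time. Does the reaction energy go along with the barrier? The members stand in rising order of the reaction energy in electronic energy between the separate, relaxed molecules of the two sides at ωB97M-V/def2-TZVP//B3LYP-D3(BJ)/def2-SVP in the gas phase: the 2-chlorophenyl member, -28.4 kcal/mol, and the 4-cyanophenyl member, -28.0 kcal/mol, and the 3-cyanophenyl member, -27.9 kcal/mol, and the 3-chlorophenyl member, -27.6 kcal/mol, and the 4-chlorophenyl member, -27.4 kcal/mol, about the same.

Next we go to the transition states themselves. How long are N4-C9 and N1-C5 there? Let us start with the member that has its chlorine next to the carbon holding N4: N4-C9 at the transition state of the 2-chlorophenyl member, 2.03 Å, is shorter than N1-C5, 2.24 Å. The two remaining chlorine members show N4-C9 at 2.06 Å and N1-C5 at 2.26 Å at the transition state of the 3-chlorophenyl member and N4-C9 at 2.06 Å and N1-C5 at 2.26 Å at the transition state of the 4-chlorophenyl member. The two cyano members show N4-C9 at 2.07 Å and N1-C5 at 2.25 Å at the transition state of the 3-cyanophenyl member and N4-C9 at 2.08 Å and N1-C5 at 2.25 Å at the transition state of the 4-cyanophenyl member.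

Distances are one measure, and bond orders are another, so let us fix what we mean by them and by charges: bond orders are Wiberg bond orders in the IAO basis and charges are IAO charges, at B3LYP-D3(BJ)/def2-SVP. Where on the path do these structures stand? In the calculation, the transition state is early in all five members. How far has each new bond come in the individual members? For the group next to the carbon that holds N4, N4-C9 stands at 41% of its change in bond order at the transition state of the 2-chlorophenyl member, and N1-C5 stands at 31% of its change in bond order. Moving the chlorine across the ring, we find that N4-C9 stands at 39% of its change in bond order at the transition state of the 4-chlorophenyl member, and N1-C5 stands at 30% of its change in bond order. With the cyano group in that same place, N4-C9 stands at 38% of its change in bond order at the transition state of the 4-cyanophenyl member, and N1-C5 stands at 30% of its change in bond order.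

One more quantity remains on our board, the charge on the nitrogen that carries the varied group. Among the chlorine members, the optimised structures have N4 with a charge of -0.17 e at the transition state of the 2-chlorophenyl member, N4 with a charge of -0.15 e at the transition state of the 3-chlorophenyl member and N4 with a charge of -0.15 e at the transition state of the 4-chlorophenyl member. Among the cyano members, they have N4 with a charge of -0.15 e at the transition state of the 3-cyanophenyl member and N4 with a charge of -0.15 e at the transition state of the 4-cyanophenyl member.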